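In the reactant `C/[N:3]=[CH:1]/[O:2][c:5]1ccccn1`, the carbon C5 of a pyridine ring stands next to the ring nitrogen and is bonded to O2. O2 sits on C1, which bears one hydrogen and a double bond to N3, and N3 carries a methyl group. The step is drawn as `C/[N:3]=[CH:1]/[O:2][c:5]1ccccn1>>C[N:3]([CH:1]=[O:2])[c:5]1ccccn1`. C5-N3 forms, C5-O2 breaks, O2-C1 rises to a double bond and C1-N3 drops to a single bond. In the product `C[N:3]([CH:1]=[O:2])[c:5]1ccccn1`, N3 carries the methyl group, the pyridine ring and C1. As drawn, from left to right, this step is a Chapman rearrangement.

N3 and O2 are separated by C1 alone. The forecaster pictured a ring of N3, C1, O2 and C5 at the saddle point. It reasoned that C5 would carry both the entering nitrogen and the leaving oxygen. The forecaster argued that the ring nitrogen could accept the negative charge pushed into the ring and that this should reduce the barrier relative to a plain phenyl ring. It judged that the tight geometry and the loss of aromatic character would still exact an intrinsic cost. The forecaster expected the product to lie below the reactant. It reasoned that the nitrogen lone pair of the product should delocalise into the carbonyl group more strongly than the imine-ether conjugation of the reactant. It also argued that the carbon-oxygen double bond gained should be stronger than the carbon-nitrogen double bond lost and that the aryl-nitrogen bond would roughly replace the aryl-oxygen bond.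

The level is ωB97M-V/def2-TZVP//B3LYP-D3(BJ)/def2-SVP in the gas phase and the energies are given in electronic energy, unless something else is named; a barrier is counted from the reactant at its lowest located minimum. The saddle point stands at a barrier of 39.7 kcal/mol in electronic energy above the reactant at its lowest located minimum at ωB97M-V/def2-TZVP//B3LYP-D3(BJ)/def2-SVP in the gas phase. The blind forecast of 32.0 kcal/mol for the barrier in electronic energy above the reactant at its lowest located minimum at ωB97M-V/def2-TZVP//B3LYP-D3(BJ)/def2-SVP in the gas phase was 7.7 kcal/mol too low.

The same saddle point can be quoted in other kinds of energy. Counting zero-point motion gives a barrier of 38.1 kcal/mol in electronic energy with zero-point energy above the reactant at its lowest located minimum at ωB97M-V/def2-TZVP//B3LYP-D3(BJ)/def2-SVP in the gas phase. The enthalpy scale has a barrier of 38.0 kcal/mol in enthalpy above the reactant at its lowest located minimum at ωB97M-V/def2-TZVP//B3LYP-D3(BJ)/def2-SVP in the gas phase. The harmonic free energy comes to a barrier of 38.4 kcal/mol in free energy (harmonic, 1 atm) above the reactant at its lowest located minimum at ωB97M-V/def2-TZVP//B3LYP-D3(BJ)/def2-SVP in the gas phase. Treating the low modes after Grimme gives a barrier of 38.2 kcal/mol in free energy (low modes after Grimme, 1 atm) above the reactant at its lowest located minimum at ωB97M-V/def2-TZVP//B3LYP-D3(BJ)/def2-SVP in the gas phase. A free energy for dissolved species refers to a standard state of unit molarity, a reference concentration that takes the place of a reference pressure. On that standard state, the harmonic treatment gives a barrier of 38.4 kcal/mol in free energy (harmonic, 1 M) above the reactant at its lowest located minimum at ωB97M-V/def2-TZVP//B3LYP-D3(BJ)/def2-SVP in the gas phase. The low-mode treatment then gives a barrier of 38.2 kcal/mol in free energy (low modes after Grimme, 1 M) above the reactant at its lowest located minimum at ωB97M-V/def2-TZVP//B3LYP-D3(BJ)/def2-SVP in the gas phase.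

The level of theory is a further choice. On the geometries optimised at B3LYP-D3(BJ)/def2-SVP, the saddle point's and those of the minima on both sides, the barrier in electronic energy above the reactant at its lowest located minimum in the gas phase comes to 40.0 kcal/mol at B3LYP-D3(BJ)/def2-SVP, 40.6 kcal/mol at B3LYP/6-31G(d), 44.0 kcal/mol at M06-2X/6-31G(d), 42.8 kcal/mol at M06-2X/def2-TZVP and 39.7 kcal/mol at ωB97M-V/def2-TZVP. Taken one at a time, going from B3LYP-D3(BJ)/def2-SVP to M06-2X/6-31G(d)//B3LYP-D3(BJ)/def2-SVP, in electronic energy in the gas phase, raises the barrier, counted from the reactant at its lowest located minimum, by 4.0 kcal/mol. Next, going from B3LYP-D3(BJ)/def2-SVP to M06-2X/def2-TZVP//B3LYP-D3(BJ)/def2-SVP, in electronic energy in the gas phase, raises the barrier, counted from the reactant at its lowest located minimum, by 2.8 kcal/mol. Finally, going from B3LYP-D3(BJ)/def2-SVP to B3LYP/6-31G(d)//B3LYP-D3(BJ)/def2-SVP, in electronic energy in the gas phase, moves the barrier, counted from the reactant at its lowest located minimum, by 0.7 kcal/mol, which counts as about the same.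

The step leads to a -20.9 kcal/mol reaction energy in electronic energy between the minima at the two ends of the path at ωB97M-V/def2-TZVP//B3LYP-D3(BJ)/def2-SVP in the gas phase. The geometry's own level has a -24.9 kcal/mol reaction energy in electronic energy between the minima at the two ends of the path at B3LYP-D3(BJ)/def2-SVP in the gas phase. The separate molecules show a -22.1 kcal/mol reaction energy in electronic energy between the separate, relaxed molecules of the two sides at ωB97M-V/def2-TZVP//B3LYP-D3(BJ)/def2-SVP in the gas phase. The blind forecast of -18.0 kcal/mol for the reaction energy in electronic energy between the separate, relaxed molecules of the two sides at ωB97M-V/def2-TZVP//B3LYP-D3(BJ)/def2-SVP in the gas phase was 4.1 kcal/mol too high.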